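The azide `COC[N:7]=[N+:6]=[N-:4]` is a chain of three nitrogen atoms, N7, N6 and N4. N7 carries the methoxymethyl group, whose methylene carbon joins it to an oxygen atom that bears a methyl group. N6, in the middle of the chain, bears the formal positive charge, and N4, at the open end, bears the formal negative charge. The alkyne `FC(F)C[C:3]#[CH:5]` holds its triple bond between C3 and C5. C5 is the terminal carbon and carries one hydrogen. C3 carries a methylene group, and that methylene leads on to a carbon with two fluorine atoms and one hydrogen. The reaction as drawn is `COC[N:7]=[N+:6]=[N-:4].FC(F)C[C:3]#[CH:5]>>COC[n:7]1[n:6][n:4][c:3](CC(F)F)[cH:5]1`. As drawn, from left to right, this step is a 1,3-dipolar cycloaddition of an azide to an alkyne. Two bonds form, N7-C5 and N4-C3, so N7 ends up joined to the hydrogen-bearing carbon and N4 to the carbon with the side chain. The product `COC[n:7]1[cH:5][c:3](CC(F)F)[n:4][n:6]1` has a ring of five atoms. This ring carries the methoxymethyl group on one nitrogen and the difluoroethyl group on one carbon, and the other ring carbon keeps its hydrogen. What the structures leave open is the course of the path: the place of the transition state, the height of the barrier and the timing of N7-C5 against N4-C3.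

The bond orders are of Wiberg's kind, in the IAO basis. The setting, unless another is named: electronic energy, B3LYP-D3(BJ)/def2-SVP, the gas phase, with a barrier measured from the complex of the two partners. The atoms to watch are N7 and C5 on one side of the forming ring, and N4 and C3 on the other. 24% into the stretch of the path in which the bonds change, the electronic energy at B3LYP-D3(BJ)/def2-SVP in the gas phase stands at 18.1 kcal/mol above the complex of the two partners; N7-C5 is 2.22 Å long (bond order 0.22), N4-C3 is 2.30 Å long (0.21). Where does the transition state lie? 30% of the stretch of the path in which the bonds change lies before the transition state. For the saddle point the calculation gives a barrier that comes to 18.5 kcal/mol above the complex of the two partners, in electronic energy at B3LYP-D3(BJ)/def2-SVP in the gas phase, and beside it stands a barrier that comes to 22.9 kcal/mol above the complex of the two partners, in electronic energy at ωB97M-V/def2-TZVP//B3LYP-D3(BJ)/def2-SVP in the gas phase. How far have the two forming bonds come there? At the transition state the two forming bonds stand, on average, at 22% of their change in bond order; under 40% counts as early and over 60% as late, so it is early; the per cent of the stretch measures something else, the place on the way. Which of N7-C5 and N4-C3 has come further at the transition state? N7-C5 and N4-C3 are about equally far along at the transition state. And over the whole path, do N7-C5 and N4-C3 change one after the other or side by side? Along the path N7-C5 and N4-C3 change together. The path runs in one stage. Beyond the saddle point, N7-C5 and N4-C3 remain the bonds to read. 52% into the stretch of the path in which the bonds change, the electronic energy at B3LYP-D3(BJ)/def2-SVP in the gas phase stands at 10.2 kcal/mol above the complex of the two partners; N7-C5 is 1.94 Å long (bond order 0.60), N4-C3 is 1.95 Å long (0.61). From the point at 52% of that stretch the energy has 79.4 kcal/mol yet to fall to the minimum at the product end of the path. The step has a reaction energy of -69.2 kcal/mol between the minima at the two ends of the path, in electronic energy at B3LYP-D3(BJ)/def2-SVP in the gas phase.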